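`CC[N+:9](=[CH2:8])[O-:4].O=C/[CH:5]=[CH:7]/C(F)(F)F>>CC[N:9]1[CH2:8][C@H:5](C=O)[C@@H:7](C(F)(F)F)[O:4]1`

`C=CC[N+:9](=[CH2:8])[O-:4].O=C/[CH:5]=[CH:7]/C(F)(F)F>>C=CC[N:9]1[CH2:8][C@@H:5](C=O)[C@H:7](C(F)(F)F)[O:4]1`

Taken from left to right as drawn, each of the two reactions is a 1,3-dipolar cycloaddition of a nitrone to an alkene.

The ethyl member and the allyl member share their alkene on the left-hand side: C5 and C7 are joined by a double bond, with a formyl group on C5 and a trifluoromethyl group on C7. The other molecule on that side is, in each member, the nitrone, in which N9 carries a formal positive charge and is double-bonded to the methylene carbon C8 and single-bonded to O4, which carries a formal negative charge. The right-hand side of each member is one neutral molecule with a five-membered ring, running N9, C8, C5, C7, O4 and back to N9. That ring has two bonds that the left-hand side lacks: C8-C5 forms, and O4-C7 forms. C8-N9 drops to a single bond, C5-C7 drops to a single bond, and the formal charges on N9 and O4 are gone. One group is changed between the members: the ethyl member has an ethyl group where the allyl member has an allyl group. On both sides that group is bonded directly to N9, an atom of C8-N9, and it stands next to C8 and O4, the nitrone atoms at which the new bonds end.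

Both reaction energies are defined alike: the difference between the separate, relaxed molecules of the two sides, with the left-hand side subtracted; neither the level nor the medium changes: each number is a reaction energy at B3LYP-D3(BJ)/def2-SVP in the gas phase; two reaction energies within 1.0 kcal/mol of each other are too close to call; otherwise the more negative one is named as the lower; structures are not part of the comparison: reactants and products are those of B3LYP-D3(BJ)/def2-SVP, and so are the harmonic frequencies; in the free energies the temperature is 298.15 K and each molecule is an ideal gas at 1 atm; two molecules end as one in both reactions: translation and rotation are given up for vibration, a loss of entropy that the free energy counts and the electronic energy does not.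

Taken in electronic energy, the reaction energy is -30.9 kcal/mol in the ethyl member's case and -32.2 kcal/mol in the allyl member's; the two differ by 1.3 kcal/mol, with the allyl member the lower.

The reaction energies in free energy are -13.7 kcal/mol (the ethyl member) and -14.8 kcal/mol (the allyl member): the allyl member is lower in reaction energy by 1.1 kcal/mol.

Subtracting the ethyl member's reaction energy from the allyl member's gives the energy of a formal exchange: the allyl member's reaction forwards, the ethyl member's backwards.

On going from electronic energy to free energy the reaction energy of the ethyl member shifts by +17.2 kcal/mol, the one of the allyl member by +17.4 kcal/mol; the difference between the two changes by 0.2 kcal/mol, from -1.3 kcal/mol to -1.1 kcal/mol.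

From 654 reactions of this class 542 pairs were formed and counted: signs aside, the median is 17.4 kcal/mol for a reaction energy's shift and 0.5 kcal/mol for a difference's change, and 1.0 kcal/mol bounds the change in eight pairs out of ten; ranking is possible in electronic energy for 389 pairs: in free energy the ranking comes out the same in 361, opposite in none, too close to call in 28; this pair is one of the pairs counted for the class.

If a pair is a new one of this class, no correction is applied: the difference in electronic energy is taken over in free energy, and eight times out of ten that misses by 1.0 kcal/mol or less; the lower member stays the lower in 361 of 389 pairs that can be ranked; for a single reaction energy the median shift is 17.4 kcal/mol: at least twice a difference's 0.5 kcal/mol; what is measured is the change of the kind of energy, not the error of the harmonic treatment.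

Held against that rule, this pair's difference changes by 0.2 kcal/mol, within the rule's 1.0 kcal/mol; and the allyl member keeps the lower reaction energy from electronic energy to free energy.

How often such an estimate holds was counted on some computed cases of the class; for further cases it may hold less often.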